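A: The forecaster had the drawn structures and the bonds that change, and it had no number from the calculation. The step as drawn is `O=[N+]([O-])c1cccc([C@:4]2(C(F)(F)F)[CH2:8][C:6](=O)[O:9]2)c1>>O=[C:6]=[O:9].O=[N+]([O-])c1cccc([C:4](C(F)(F)F)=[CH2:8])c1`.

B: What kind of step is that?

A: The step drawn here, read from left to right, is a loss of carbon dioxide from a beta-lactone ([2+2] cycloreversion to an alkene).

B: Read the reactant for me.

A: The ring has four atoms: C4, C8, C6 and O9. C6 is the carbonyl carbon, and O9 joins it to C4. C4 carries the trifluoromethyl group and the meta-nitrophenyl group, and C8 is a methylene.

B: And what changes on the way to the products?

A: C8-C6 breaks and C4-O9 breaks. C8-C4 rises to a double bond in the alkene, and O9-C6 rises to a double bond in the carbon dioxide.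

B: Which of the two breaking bonds did the forecaster watch?

A: The forecaster reasoned that the carbon-oxygen bond to the quaternary carbon C4 would be the weaker of the two. It expected C4-O9 to stretch furthest at the transition state, and it expected C8-C6 to stretch less.

B: And the two groups on C4?

A: The forecaster pictured C4 as partly positive at the transition state. The forecaster judged both groups to be strongly electron withdrawing. They should offer that developing charge no stabilization. The forecaster reasoned that this would raise the barrier and make the transition state later.

B: Did it commit itself on the position of the transition state?

A: The forecaster argued that the energy released would pull the saddle point toward the reactant side, while the withdrawing groups would push it later. The forecaster concluded that the transition state would be central. The forecaster also guessed a barrier height and a length for each breaking bond.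

B: Take the geometry first. What does C8-C6 do?

A: The optimised structures have C8-C6 at 1.53 Å at the reactant end of the path and C8-C6 at 1.75 Å at the transition state. The forecast of 1.80 Å for C8-C6 came out 0.05 Å too long, which counts as a hit.

B: Now C4-O9.

A: The same two structures carry C4-O9 at 1.45 Å at the reactant end of the path and C4-O9 at 2.20 Å at the transition state. On this bond, the forecast of 2.05 Å for C4-O9 came out 0.15 Å too short, which counts as a hit.

B: How high is the climb to that saddle point?

A: What follows is electronic energy at ωB97M-V/def2-TZVP on geometries from B3LYP-D3(BJ)/def2-SVP in the gas phase wherever nothing else is named, with each barrier counted from the minimum at the reactant end of the path. The calculation gives a barrier in electronic energy above the minimum at the reactant end of the path at ωB97M-V/def2-TZVP//B3LYP-D3(BJ)/def2-SVP in the gas phase that comes to 47.0 kcal/mol. The blind forecast of 40.0 kcal/mol for the barrier in electronic energy above the minimum at the reactant end of the path at ωB97M-V/def2-TZVP//B3LYP-D3(BJ)/def2-SVP in the gas phase came out 7.0 kcal/mol too low.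

B: What motion carries the molecule across it?

A: The saddle point has a single imaginary frequency of 826i cm-1. Of the stretching of the two breaking bonds in the imaginary mode, C8-C6 makes up 76%, and of the stretching of the two breaking bonds in the imaginary mode, C4-O9 makes up 24%.

B: What do the bonds themselves look like there?

A: The bond orders are of Wiberg's kind, in the IAO basis and the charges are IAO charges, at B3LYP-D3(BJ)/def2-SVP. The bond order of C4-O9 at the transition state, 0.17, is smaller than that of C8-C6, 0.59. Beside that stand a bond order of 1.22 for C8-C4 at the transition state and a bond order of 1.48 for O9-C6.

B: Does the path stop anywhere on the way, and how do the two breaking bonds compare?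

A: The path runs in one stage, and at the transition state, C4-O9 is further along than C8-C6. C8-C6 has covered 37% of the way to its product bond order at the transition state, and C4-O9 has covered 81% of the way to its product bond order. The two breaking bonds have made 59% of their change in bond order on average.

B: Where does that put the transition state?

A: The blind forecast that the transition state would be central holds: the transition state is central.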